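`C[C@@:4]1(C2CC2)[CH:2]=[CH:5][CH2:9][S:3]1(=O)=O>>C/[C:4](C1CC1)=[CH:2]\[CH:5]=[CH2:9].O=[S:3]=O`

`CC(C)C[C@@:4]1(C)[CH:2]=[CH:5][CH2:9][S:3]1(=O)=O>>CC(C)C/[C:4](C)=[CH:2]/[CH:5]=[CH2:9].O=[S:3]=O`

The pair shown is made of two reactions of a single class: from left to right as drawn, a cheletropic loss of sulfur dioxide from a 3-sulfolene to a diene each time.

In both the cyclopropyl member and the isobutyl member, the left-hand side is one molecule: a five-membered ring of one sulfur and four carbon atoms, with two oxygens on the sulfur. Around the ring the atoms run S3, C4, C2, C5, C9 and back to S3, and C2 and C5 carry the ring's double bond. The right-hand side is two molecules, sulfur dioxide and an open-chain diene whose four-carbon backbone reads C4, C2, C5, C9. The same bonds change in both members. C4-S3 breaks and C9-S3 breaks, and S3 with its two oxygens becomes the sulfur dioxide. C4-C2 rises to a double bond, C5-C9 rises to a double bond, and C2-C5 drops to a single bond. The one group changed stands on C4 beside a methyl group: a cyclopropyl group in the cyclopropyl member, attached through a ring carbon, and an isobutyl group in the isobutyl member, attached through its methylene. On the left-hand side this group sits on C4, an atom bonded to S3. On the right-hand side it sits on the same atom, now at one end of the diene, on the new C4-C2 double bond.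

A reaction energy is, for both members, the difference between the separate, relaxed molecules of the two sides, left-hand side subtracted from right-hand side; reaction energies are ranked with their signs, the more negative being the lower, and not ranked at 1.0 kcal/mol or less apart; the four numbers rest on the structures optimised in the gas phase; the level B3LYP-D3(BJ)/def2-SVP and electronic energy are common to the four reaction energies.

For the reaction energy in the gas phase the calculation returns 8.2 kcal/mol for the cyclopropyl member and 9.6 kcal/mol for the isobutyl member, so that the cyclopropyl member lies 1.4 kcal/mol lower.

In a conductor-like polarizable continuum model of acetonitrile the cyclopropyl member shows a reaction energy of 11.2 kcal/mol, the isobutyl member one of 12.2 kcal/mol; the two differ by 1.0 kcal/mol: too close to call.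

On paper, the isobutyl member's reaction forwards and the cyclopropyl member's backwards add up to an exchange, whose energy is the isobutyl member's reaction energy less the cyclopropyl member's.

From the gas phase to the conductor-like model of acetonitrile, +3.0 kcal/mol is the shift of the cyclopropyl member's reaction energy and +2.6 kcal/mol that of the isobutyl member's; with its sign, the difference is +1.4 kcal/mol before and +1.0 kcal/mol after the change, 0.4 kcal/mol apart.

The count for this class covers 365 pairs built from 285 reactions: by size, reaction energies shift by 3.2 kcal/mol in the median and differences change by 0.5 kcal/mol; eight in ten differences change by no more than 0.9 kcal/mol; a lower member is named in the gas phase in 269 pairs; in the conductor-like model of acetonitrile that member stays lower in 258, gives way in none, and the call is too close in 11; this pair was itself counted.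

Looking ahead to the next pair of this class, no correction is applied: the difference in the gas phase is taken over in the conductor-like model of acetonitrile, and eight times out of ten that misses by 0.9 kcal/mol or less; the ranking is kept in 258 of 269 ranked pairs; one reaction energy alone shifts by 3.2 kcal/mol in the median, at least double the 0.5 kcal/mol of a difference; agreement between the two settings is counted; the accuracy of the continuum model is a separate matter.

This pair: a change of 0.4 kcal/mol in the difference, within the 0.9 kcal/mol that covers eight pairs in ten; in the gas phase the lower reaction energy belongs to the cyclopropyl member; in the conductor-like model of acetonitrile the call is too close.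

How often such an estimate holds was counted on some computed cases of the class; for further cases it may hold less often.

With the geometries unchanged, a better level, ωB97M-V/def2-TZVP, gives gas-phase reaction energies of +16.2 kcal/mol for the cyclopropyl member and +15.9 kcal/mol for the isobutyl member. By those values the two reaction energies are too close to rank.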